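As drawn, `[NH2:5][NH:6][NH2:3]` is a chain of three nitrogen atoms joined by single bonds. The central atom N6 carries one hydrogen, and each terminal atom, N3 and N5, carries two. Nothing but hydrogen is attached to the chain. With labels on the reacting atoms the step is `[NH2:5][NH:6][NH2:3]>>[H][H].[H]/[N:3]=[NH+:6]/[NH-:5]`. One hydrogen leaves each end of the chain: N5-H5 breaks, N3-H3 breaks, and H5-H3 forms, giving `[H][H]`. What remains is `[H]/[N:3]=[NH+:6]/[NH-:5]`, drawn with a double bond between N3 and N6, a formal positive charge on N6 and a formal negative charge on N5. The reacting atoms N5, N6, N3, H3 and H5 make up a ring of five atoms at the saddle point.

A forecaster who saw only these structures reasoned as follows. It reasoned that one hydrogen would have to depart as a hydride and the other as a proton, with the electrons passed through N6. The forecaster judged that the charge-separated product should lie high in energy, and it expected a barrier above those of ordinary hydrogen shifts. The forecaster inferred from the high-lying product that the transition state should be late. It expected H5 to move away from N5 before N3-H3 gave way, since the latter cleavage was thought to need the new double bond between N3 and N6. The forecaster pictured a single transition state, but it expected the path to run in two stages, proton motion preceding hydride motion.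

Two conventions are needed for the computed path. On energies, what follows is electronic energy at B3LYP-D3(BJ)/def2-SVP in the gas phase wherever nothing else is named, with each barrier counted from the minimum at the reactant end of the path. On bonding, by bond order is meant the Wiberg bond order in the IAO basis.

The place to look is the top of the profile, where the two hydrogens stand between their nitrogen atoms and each other: 38% into the stretch of the path in which the bonds change, the electronic energy at B3LYP-D3(BJ)/def2-SVP in the gas phase stands at 58.4 kcal/mol above the minimum at the reactant end of the path; H5-H3 is 1.00 Å long (bond order 0.49), N5-H5 is 1.56 Å long (0.40), N3-H3 is 1.44 Å long (0.45). The location of the saddle point is thereby fixed, and the blind forecast that the transition state would be late does not hold: judged by how far the bond changes have come, the transition state is central.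

The height of this point is a barrier of 58.4 kcal/mol in electronic energy above the minimum at the reactant end of the path at B3LYP-D3(BJ)/def2-SVP in the gas phase. A single-point evaluation on the same geometry yields a barrier of 66.8 kcal/mol in electronic energy above the minimum at the reactant end of the path at ωB97M-V/def2-TZVP//B3LYP-D3(BJ)/def2-SVP in the gas phase. Concerning the height, the blind forecast of 72.0 kcal/mol for the barrier in electronic energy above the minimum at the reactant end of the path at B3LYP-D3(BJ)/def2-SVP in the gas phase was 13.6 kcal/mol too high.

What remains to be inspected is the separation of the hydrogen molecule from the two terminal nitrogen atoms on the product side. There, 77% into the stretch of the path in which the bonds change, the electronic energy at B3LYP-D3(BJ)/def2-SVP in the gas phase stands at 43.7 kcal/mol above the minimum at the reactant end of the path; H5-H3 is 0.78 Å long (bond order 0.87), N5-H5 is 1.96 Å long (0.09), N3-H3 is 1.83 Å long (0.11).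

The next question is whether cleavage and formation are coupled. In the calculation, along the path N5-H5 and H5-H3 change together. The blind forecast that the path would run in two stages does not hold: the path runs in one stage. As to the sequence of the two cleavages, the forecast that N5-H5 would change before N3-H3 along the path has the numbers leaning for it: they put N5-H5 ahead, though not by enough on every measure for a firm call.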